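I start with the bonds. In `CO[C:2]1=[C:3](OC(F)(F)F)[C@H:7]2CC[C@@H:5]1[C:4]2=[O:1]>>CO[C:2]1=[CH:5]CC[CH:7]=[C:3]1OC(F)(F)F.[C-:4]#[O+:1]`, C7-C4 and C5-C4 have to break, and no new bond forms between atoms. The step drawn here, read from left to right, is a cheletropic loss of carbon monoxide from a cyclic ketone to a diene.

I read the rest off the drawing. C4 bridges C5 and C7 across a six-membered ring. The methoxy group stands on C2, the trifluoromethoxy group on C3. C7-C3 rises to a double bond. C2-C5 rises to a double bond. C3-C2 drops to a single bond. C4 and O1 leave as one molecule, and C4-O1 ends as its triple bond.

The geometries are settled at one level: the saddle point and the minima on both sides were optimised at B3LYP-D3(BJ)/def2-SVP in the gas phase. Every other level is a single point on those geometries. So I have two questions. How high is this saddle point at the geometry's own level? And how far do the numbers differ from level to level?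

One convention comes in here: what follows is electronic energy at B3LYP-D3(BJ)/def2-SVP in the gas phase wherever nothing else is named, with each barrier counted from the reactant at its lowest located minimum. For this saddle point the calculation finds a barrier in electronic energy above the reactant at its lowest located minimum at B3LYP-D3(BJ)/def2-SVP in the gas phase that comes to 36.6 kcal/mol.

I keep the basis set and take the next level. On those geometries it brings a barrier in electronic energy above the reactant at its lowest located minimum at B3LYP/def2-SVP//B3LYP-D3(BJ)/def2-SVP in the gas phase that comes to 37.3 kcal/mol. Now I change the basis set. On the same geometries I get a barrier in electronic energy above the reactant at its lowest located minimum at B3LYP-D3(BJ)/def2-TZVP//B3LYP-D3(BJ)/def2-SVP in the gas phase that comes to 33.4 kcal/mol. Next comes another functional with a basis set of its own. I note a barrier in electronic energy above the reactant at its lowest located minimum at M06-2X/6-311+G(d,p)//B3LYP-D3(BJ)/def2-SVP in the gas phase that comes to 37.2 kcal/mol. One level remains, and I write down a barrier in electronic energy above the reactant at its lowest located minimum at ωB97X-D/def2-SVP//B3LYP-D3(BJ)/def2-SVP in the gas phase that comes to 44.5 kcal/mol.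

Now the other side of the step: the diene `COC1=CCCC=C1OC(F)(F)F` and carbon monoxide `[C-]#[O+]` as separate molecules. I begin at the geometry's own level, with a 10.0 kcal/mol reaction energy in electronic energy between the separate, relaxed molecules of the two sides at B3LYP-D3(BJ)/def2-SVP in the gas phase. The next level, on the same geometries, carries a 5.4 kcal/mol reaction energy in electronic energy between the separate, relaxed molecules of the two sides at B3LYP/def2-SVP//B3LYP-D3(BJ)/def2-SVP in the gas phase. With the basis set changed, I have a 2.9 kcal/mol reaction energy in electronic energy between the separate, relaxed molecules of the two sides at B3LYP-D3(BJ)/def2-TZVP//B3LYP-D3(BJ)/def2-SVP in the gas phase. The next entry is a 4.3 kcal/mol reaction energy in electronic energy between the separate, relaxed molecules of the two sides at M06-2X/6-311+G(d,p)//B3LYP-D3(BJ)/def2-SVP in the gas phase. I close this row with a 13.8 kcal/mol reaction energy in electronic energy between the separate, relaxed molecules of the two sides at ωB97X-D/def2-SVP//B3LYP-D3(BJ)/def2-SVP in the gas phase.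

Back to the barrier. I now measure each other level from the geometry's own level, in the same order. The basis set stays put for the opening entry. Set against B3LYP-D3(BJ)/def2-SVP, B3LYP/def2-SVP//B3LYP-D3(BJ)/def2-SVP moves the barrier, counted from the reactant at its lowest located minimum, by 0.7 kcal/mol, which counts as about the same, both in electronic energy in the gas phase. Now the changed basis set. Set against B3LYP-D3(BJ)/def2-SVP, B3LYP-D3(BJ)/def2-TZVP//B3LYP-D3(BJ)/def2-SVP lowers the barrier, counted from the reactant at its lowest located minimum, by 3.2 kcal/mol, both in electronic energy in the gas phase. Then the third level. Set against B3LYP-D3(BJ)/def2-SVP, M06-2X/6-311+G(d,p)//B3LYP-D3(BJ)/def2-SVP moves the barrier, counted from the reactant at its lowest located minimum, by 0.7 kcal/mol, which counts as about the same, both in electronic energy in the gas phase. The fourth closes the row. Set against B3LYP-D3(BJ)/def2-SVP, ωB97X-D/def2-SVP//B3LYP-D3(BJ)/def2-SVP raises the barrier, counted from the reactant at its lowest located minimum, by 7.9 kcal/mol, both in electronic energy in the gas phase.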